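Which bonds change in the step `N#CC[N+:8]([CH-:1][CH:5]=[CH2:2])=[CH2:9]>>N#CC[N:8]1[CH:1]=[CH:5][CH2:2][CH2:9]1`, and what sits at its reacting atoms? The step drawn here, read from left to right, is a 1,5-electrocyclisation of a C-vinyl azomethine ylide. In the reactant, N8 bears a cyanomethyl group and a formal positive charge; it is double-bonded to the methylene carbon C9 and single-bonded to C1. C1 bears one hydrogen and the formal negative charge. C1 is single-bonded to C5, which bears one hydrogen and is double-bonded to the methylene carbon C2. The reactant is an open-chain ylide. The product is a neutral five-membered ring of N8, C1, C5, C2 and C9, with the cyanomethyl group on its nitrogen. The new bond is C9-C2, and no bond between two atoms is gone. C1-C5 rises to a double bond. C5-C2 drops to a single bond. N8-C9 drops to a single bond. Both formal charges are absent from the product. One set of geometries, optimised at B3LYP-D3(BJ)/def2-SVP, serves both levels; reaction energies are differences between the reactant and the product, each at its lowest located minimum; electronic energies in the gas phase are used throughout. At M06-2X/def2-TZVP this step's reaction energy is -45.8 kcal/mol; at ωB97M-V/def2-TZVP it is -49.0 kcal/mol: a shift of -3.2 kcal/mol. Within the class, over 124 counted steps, the median shift is -3.5 kcal/mol and eight of ten fall between -4.4 kcal/mol and -2.1 kcal/mol; among those counted, this step lies inside that span. On a further step of the class, its reaction energy at M06-2X/def2-TZVP less 3.5 kcal/mol stands for the one at ωB97M-V/def2-TZVP; the margin is 1.4 kcal/mol, that span's farthest reach from its median; what the margin covers is the shift's spread among the counted steps, not the error of either level. Worked on this step, -45.8 kcal/mol less 3.5 kcal/mol makes -49.3 kcal/mol; the value computed at ωB97M-V/def2-TZVP is -49.0 kcal/mol; the difference, 0.3 kcal/mol, is inside the margin.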